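The nitrile oxide `CC(C)[C:5]#[N+:7][O-:2]` carries an isopropyl group on its carbon C5, which is joined to N7, and O2 stands at the other end of the chain. Two alkenes meet it: `C/[CH:6]=[CH:8]/SC` and `C/[CH:6]=[CH:8]/C=O`. In both, the double bond joins C6, which bears a methyl group, to C8. The one difference lies on C8: a methylthio group in one member, a formyl group in the other. C8 is an atom that gains a bond. C5-C8 forms and O2-C6 forms, and these two new bonds close a ring of five atoms.

What should this change do to the barrier? The forecaster reasoned that the formyl group would polarize the alkene and, mistakenly, that it would activate C8 for attack by C5, when in fact it makes the far carbon, C6, the electrophilic one. The forecaster thought the methylthio alkene would be attacked at the wrong end for its donor polarization. It expected the sulfur group to press against the isopropyl group at the forming bond as well. The forecaster concluded that the formyl member would have the lower barrier, and it guessed the size of the gap.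

Energies are given in electronic energy at ωB97M-V/def2-TZVP//B3LYP-D3(BJ)/def2-SVP in the gas phase, unless something else is named, and a barrier is counted from the separated molecules. On the order of the two members, the blind forecast that the formyl member would have the lower barrier holds: the barrier in electronic energy above the separated molecules at ωB97M-V/def2-TZVP//B3LYP-D3(BJ)/def2-SVP in the gas phase for the methylthio member, 14.3 kcal/mol, is higher than that for the formyl member, 8.8 kcal/mol. The blind forecast of 3.0 kcal/mol for the gap by which the formyl member would lie below the other, both barriers taken in electronic energy above the separated molecules at ωB97M-V/def2-TZVP//B3LYP-D3(BJ)/def2-SVP in the gas phase, came out 2.5 kcal/mol too small. Read from one member to the other, the barrier in electronic energy above the separated molecules at ωB97M-V/def2-TZVP//B3LYP-D3(BJ)/def2-SVP in the gas phase of the methylthio member lies 5.5 kcal/mol above that of the formyl member.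

What do the two transition states look like? Bond orders are Wiberg bond orders in the IAO basis, at B3LYP-D3(BJ)/def2-SVP. The changed group stands on C8. The bond to ask about next is C5-C8, with O2-C6 beside it. The two members are about the same in the mean share of their change in bond order that the two forming bonds have made and the share of its change in bond order that C5-C8 has made, all at the transition state.

That leaves O2-C6 on its own. At the carbon that keeps the methyl group, O2-C6 has covered 30% of the way to its product bond order at the transition state of the formyl member, while O2-C6 has covered 25% of the way to its product bond order at the transition state of the methylthio member. The two new bonds can also be set against each other: O2-C6 and C5-C8 are about equally far along at the transition state of the formyl member.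

Where on the path do the saddle points stand? The transition state is early in both members.

How evenly do the two new bonds form? The synchronicity at the transition state of the methylthio member, 0.88, is smaller than that at the transition state of the formyl member, 0.97.

Where does the step end? The methylthio member gives `CS[C@H:8]1[C:5](C(C)C)=[N:7][O:2][C@@H:6]1C` and the formyl member gives `CC(C)[C:5]1=[N:7][O:2][C@@H:6](C)[C@@H:8]1C=O`, each with the ring closed, C6 singly bonded to C8 and C5 doubly bonded to N7. Comparing the two ends of the step, the reaction energy in electronic energy between the separate, relaxed molecules of the two sides at ωB97M-V/def2-TZVP//B3LYP-D3(BJ)/def2-SVP in the gas phase for the formyl member, -44.9 kcal/mol, is higher than that for the methylthio member, -50.4 kcal/mol.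

One question remains: what do the two barriers look like at the level of the geometries? The barrier in electronic energy above the separated molecules at B3LYP-D3(BJ)/def2-SVP in the gas phase for the formyl member, 4.6 kcal/mol, is lower than that for the methylthio member, 9.1 kcal/mol.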